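Drawn out, the step is `COC(=O)[CH:4]=[N+:7]=[N-:3].C[N:1]=[CH2:9]>>COC(=O)[C@@H:4]1[N:7]=[N:3][N:1](C)[CH2:9]1`. The step drawn here, read from left to right, is a 1,3-dipolar cycloaddition of a diazo compound to an imine. On the diazo compound, C4 carries a methyl ester group and one hydrogen, and a double bond joins it to N7, which bears a formal plus charge; N7 is joined in turn to the terminal nitrogen N3, which bears a formal minus charge. On the imine, N1 carries a methyl group, C9 is a methylene end with two hydrogens, and a double bond links the two atoms. The new bond C4-C9 forms between the ester-bearing carbon and the methylene carbon. The new bond N3-N1 forms between the terminal nitrogen of the diazo unit and the imine nitrogen. C4-N7 drops to a single bond, and C9-N1 drops to a single bond. The product is a five-membered ring with no formal charges on it. C4 bears four different substituents there, the ester group, a hydrogen, N7 and C9, and the product is drawn with one configuration at that carbon. Barriers are heights above the separated molecules; one level serves throughout, B3LYP-D3(BJ)/def2-SVP, and the energies are electronic; every structure stays as optimised in the gas phase; a solvent model changes the energy alone. This step has a barrier of 18.7 kcal/mol in a conductor-like polarizable continuum model of acetonitrile and one of 17.2 kcal/mol in the SMD (solvation model based on density) continuum model of acetonitrile, and the shift is -1.5 kcal/mol. In the class as counted, 65 steps, the barrier shifts by a median of -0.9 kcal/mol, in eight of ten steps by -1.5 kcal/mol to -0.4 kcal/mol; this step is one of the counted; it lies at the lower edge of that span. With a further step of the class in view, the barrier in the SMD model of acetonitrile is estimated as the one in the conductor-like model of acetonitrile less 0.9 kcal/mol, in most cases within 0.6 kcal/mol, the span's greatest distance from the median; the margin takes up the spread of the shift: how near a continuum model comes to a real solvent is another matter; more than half of the median shift is margin here (0.6 kcal/mol of 0.9 kcal/mol): the direction carries to a further step, the size much less so. On the present step 18.7 kcal/mol less 0.9 kcal/mol comes out at 17.8 kcal/mol, beside 17.2 kcal/mol computed in the SMD model of acetonitrile; the gap, 0.6 kcal/mol, lies inside the margin; had nothing been taken off, 1.5 kcal/mol would lie between the two.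

How often such an estimate holds was counted on some computed cases of the class; for further cases it may hold less often.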